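`O=[C:9]=[CH:8]Br.CC(C(C)C)=[C:1]=[O:3]`

On one side, a bromine and a hydrogen sit on C8. On the other, a methyl and an isopropyl group share the carbon next to C1. C8 is the end carbon of bromoketene, `O=[C:9]=[CH:8]Br`, and it is double-bonded to C9, the middle carbon of that ketene, which also carries the ketene oxygen. The second molecule is isopropyl methyl ketene, `CC(C(C)C)=[C:1]=[O:3]`. Its middle carbon is C1, its oxygen is O3, and its end carbon is the one with the methyl and isopropyl groups. That end carbon carries no label and stays double-bonded to C1 from start to finish. So the bromine sits directly on a reacting atom, while the methyl and isopropyl groups sit one carbon away from one.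

The whole change is drawn as `O=[C:9]=[CH:8]Br.CC(C(C)C)=[C:1]=[O:3]>>C/C(C(C)C)=[C:1]1\[C@H:8](Br)[C:9](=O)[O:3]1`. In this step, C8-C1 forms and C9-O3 forms, while C8-C9 drops to a single bond and C1-O3 drops to a single bond.

The product is `C/C(C(C)C)=[C:1]1\[C@H:8](Br)[C:9](=O)[O:3]1`. It holds a four-membered ring with one oxygen in it. The ring runs from C1 to C8 to C9 to O3 and back to C1, with C8 and C9 coming from bromoketene and C1 and O3 from the other ketene. C9 keeps its own oxygen as a carbonyl group outside the ring, and O3 is now the ring oxygen between C9 and C1, so the ring is a cyclic ester. The bromine and the hydrogen stay on C8, now a ring carbon between C1 and C9, and the drawing gives C8 one fixed configuration. The methyl and isopropyl groups stay on their carbon, which lies outside the ring and is joined by a double bond to the ring carbon C1. The drawing also fixes the geometry of that double bond.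

For this reaction's class there is a card, counted over 30 reactions that we computed ourselves; as drawn, each is a [2+2] cycloaddition of two ketenes to a 4-alkylidene beta-lactone (the diketene type), and each has a path that joins its two ends; all of them pair ketene or a monosubstituted ketene with a disubstituted ketene, come from parent structures in which the group on the end carbon of one ketene and the second group, beside methyl, on the end carbon of the other are varied, and have 11 to 14 non-hydrogen atoms in all. The level is ωB97M-V/def2-TZVP//B3LYP-D3(BJ)/def2-SVP in the gas phase, the energies are electronic, and a barrier counts from the separated molecules. The card's median barrier is 16.6 kcal/mol, and eight of ten of its barriers lie between 10.9 kcal/mol and 21.1 kcal/mol. The card's test on itself: each member is left out in turn and given the median of the others; the mean absolute error is 3.7 kcal/mol, and 33% of the estimates lie within two kcal/mol. This reaction's own estimate, made without it, is 16.6 kcal/mol. Its calculated barrier is 20.8 kcal/mol. Among the card's barriers this one lies inside the span that holds eight of ten. The estimate is 4.2 kcal/mol too low; this miss is about as large as the card's mean error, 3.7 kcal/mol. At the saddle point, C8-C1 measures 1.65 Å to 2.11 Å in eight of ten of the card's reactions, 1.90 Å by the card's estimate and 2.00 Å in the calculation; C9-O3 measures 2.09 Å to 2.48 Å in eight of ten of the card's reactions, 2.41 Å by the card's estimate and 2.11 Å in the calculation. Judged by how far the bond changes have come, the transition state is early.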